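`CC(C)/[CH:5]=[S+:6]/[O-:9].Fc1ccccc1[CH:2]=[CH2:3]>>CC(C)[C@H:5]1[S:6][O:9][CH2:3][C@@H:2]1c1ccccc1F`

`CC(C)/[CH:5]=[S+:6]/[O-:9].C1CC1[CH:2]=[CH2:3]>>CC(C)[C@@H:5]1[S:6][O:9][CH2:3][C@H:2]1C1CC1`

The two reactions drawn here belong to one class: read from left to right, each is a 1,3-dipolar cycloaddition of a sulfine (a thiocarbonyl oxide) to an alkene.

Same in both: the sulfine partner. Its C5 carries one hydrogen and an isopropyl group and is double-bonded to S6, which has the formal positive charge; S6 is single-bonded to O9, which has the formal negative charge. The other partner in each reaction is a monosubstituted alkene with a double bond between C2 and C3. C3 is the methylene end, and C2 holds one hydrogen and the group that varies.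

Also the same for both members: two bonds form, C5-C2 and O9-C3. C5-S6 drops to a single bond, and C2-C3 drops to a single bond. The drawing marks no bond as broken.

The one change is the group on C2. In the 2-fluorophenyl member it is a benzene ring, attached through one ring carbon, with a fluorine on the neighbouring ring carbon. In the cyclopropyl member it is a three-membered carbon ring, attached through one of its carbons. Either way the group sits directly on C2, an atom that gains a bond in the reaction.

Each product is a saturated five-membered ring running C5, S6, O9, C3, C2 and back to C5, with no formal charges. The isopropyl group stays on C5, the varied group stays on C2, and C3 is a methylene bonded to O9. C5 and C2 are stereocentres in both products.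

No lower barrier is named where the two lie within 1.0 kcal/mol; each structure is optimised at B3LYP-D3(BJ)/def2-SVP, and the harmonic frequencies are computed on it at the same level; every barrier below is computed at B3LYP-D3(BJ)/def2-SVP in the gas phase; the zero of both barriers is the separated molecules; a free energy here means 298.15 K and an ideal gas at 1 atm for every molecule; from two separated molecules a barrier in free energy also counts the free motion that is lost when the two move as one at the saddle point, which the electronic energy leaves out. Each member's transition state is the exo one; the endo paths are not compared here.

In electronic energy one finds a barrier of 6.8 kcal/mol for the 2-fluorophenyl member and of 12.2 kcal/mol for the cyclopropyl member; between the two lies a gap of 5.4 kcal/mol, the 2-fluorophenyl member being the lower.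

The barriers in free energy are 22.0 kcal/mol for the 2-fluorophenyl member and 26.6 kcal/mol for the cyclopropyl member; the gap is 4.6 kcal/mol, and the lower barrier is the 2-fluorophenyl member's.

The barriers move by +15.2 kcal/mol for the 2-fluorophenyl member and by +14.4 kcal/mol for the cyclopropyl member between electronic energy and free energy; the cyclopropyl member's barrier less the 2-fluorophenyl member's makes a gap of +5.4 kcal/mol before the change and of +4.6 kcal/mol after, a move of 0.8 kcal/mol.

Over 436 counted pairs, made of 356 reactions of this class, the same change of the kind of energy moves a barrier by 14.8 kcal/mol in the median and a pair's gap by 0.4 kcal/mol, sizes without sign; eight of ten gaps move by 0.8 kcal/mol or less; the order that is called in electronic energy, in 297 pairs, stands in free energy in 245, is turned round in none and is too close to call in 52; this pair is among those counted.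

With a further pair of the class in view, the gap in free energy is estimated as the gap in electronic energy, plus or minus 0.8 kcal/mol in eight cases of ten; against a gap's 0.4 kcal/mol, a barrier's own median move is 14.8 kcal/mol: twice as much or more; how true the harmonic treatment is lies outside these numbers.

This pair's gap moves by 0.8 kcal/mol, within the allowance of 0.8 kcal/mol; and the order stands: the lower barrier is the 2-fluorophenyl member's in electronic energy and in free energy.

How often such an estimate holds was counted on some computed cases of the class; for further cases it may hold less often.

Oxidised sulfur needs a larger basis than def2-SVP. Outside that comparison, on the same geometries, the more reliable ωB97M-V/def2-TZVP gives electronic barriers of 18.5 kcal/mol for the 2-fluorophenyl member and 23.4 kcal/mol for the cyclopropyl member.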